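`C[Si](C)(C)[C@@H:6]1[C:7](=O)[CH:1]=[C:5]1C(F)F>>C[Si](C)(C)/[CH:6]=[C:5](\C(F)F)[CH:1]=[C:7]=O`

`C[Si](C)(C)[C@@H:6]1[C:7](=O)[CH:1]=[C:5]1OC(F)(F)F>>C[Si](C)(C)/[CH:6]=[C:5](\OC(F)(F)F)[CH:1]=[C:7]=O`

Taken from left to right as drawn, the one reaction is an electrocyclic ring opening of a cyclobutenone to a vinylketene and so is the other.

Same in the difluoromethyl member and the trifluoromethoxy member: the left-hand side is a four-membered ring ketone carrying a trimethylsilyl group, and the right-hand side is an open chain with that silyl group at one end and the ketene oxygen at the other. Reading the labels, the ring runs C6, C7, C1, C5 and closes back on C6. C6 bears the silyl group and a hydrogen, C7 the carbonyl oxygen, C1 a hydrogen, and the ring's double bond is C1-C5. Both reactions, then, make the same changes. C7-C6 breaks. C1-C5 drops to a single bond. C5-C6 rises to a double bond, and so does C7-C1, which leaves C7 as the ketene carbon, double-bonded to C1 and to its oxygen. No pair of atoms unbonded on the left-hand side gets a bond on the right-hand side. The one changed group sits on C5: difluoromethyl, bonded through its carbon, in the difluoromethyl member; trifluoromethoxy, bonded through its oxygen, in the trifluoromethoxy member. So on each side it stands directly on an atom whose bonds change: a ring atom on the left-hand side, and on the right-hand side a chain atom between C6 and C1.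

The reaction energies compared are electronic ones, for the gas phase; a reaction energy is, for both members, the difference between the reactant and the product, each at its lowest located minimum, left-hand side subtracted from right-hand side; the four numbers rest on the structures optimised at B3LYP-D3(BJ)/def2-SVP; two reaction energies within 1.0 kcal/mol of each other are too close to call; otherwise the more negative one is named as the lower.

At B3LYP-D3(BJ)/def2-SVP the reaction energy of the difluoromethyl member is -3.1 kcal/mol and that of the trifluoromethoxy member -2.5 kcal/mol: a difference of 0.6 kcal/mol, too close to call.

For the reaction energy at B3LYP-D3(BJ)/def2-TZVP the calculation returns -6.3 kcal/mol for the difluoromethyl member and -4.1 kcal/mol for the trifluoromethoxy member; the difference comes to 2.2 kcal/mol, and the lower value belongs to the difluoromethyl member.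

Run the trifluoromethoxy member's reaction forwards and the difluoromethyl member's backwards, on paper: the energy of that exchange is the trifluoromethoxy member's reaction energy less the difluoromethyl member's.

On going from B3LYP-D3(BJ)/def2-SVP to B3LYP-D3(BJ)/def2-TZVP the reaction energy of the difluoromethyl member shifts by -3.2 kcal/mol, the one of the trifluoromethoxy member by -1.6 kcal/mol; with its sign, the difference is +0.6 kcal/mol before and +2.2 kcal/mol after the change, 1.6 kcal/mol apart.

For this class the count runs over 350 pairs, which draw on 307 reactions: signs aside, the median is 1.9 kcal/mol for a reaction energy's shift and 0.7 kcal/mol for a difference's change, and 1.4 kcal/mol bounds the change in eight pairs out of ten; for the 259 pairs that can be ranked at B3LYP-D3(BJ)/def2-SVP, the ranking at B3LYP-D3(BJ)/def2-TZVP is the same in 220, reversed in none and too close to call in 39; this pair was itself counted.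

On a further pair from this class, carry the difference at B3LYP-D3(BJ)/def2-SVP over unchanged; eight times out of ten the difference at B3LYP-D3(BJ)/def2-TZVP lies within 1.4 kcal/mol of that; in 220 of the 259 ranked pairs the lower member stays the same; for a single reaction energy the median shift is 1.9 kcal/mol, two times the difference's 0.7 kcal/mol or more; the 1.4 kcal/mol reflects how the differences scatter, not how accurate either level is.

Carried over unchanged, this pair's difference would be off by 1.6 kcal/mol, outside the 1.4 kcal/mol allowed; at B3LYP-D3(BJ)/def2-SVP no lower member can be named, while at B3LYP-D3(BJ)/def2-TZVP the difluoromethyl member lies lower.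

How often such an estimate holds was counted on some computed cases of the class; for further cases it may hold less often.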